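The forecaster at our board sees the structures and the marked bonds, and it sees nothing of any computed number. We write the step out in full: `c1(nc(s[c:4]1[Cl:6])Nc1ncc(cc1)Cl)-c1ncccc1.C[S-:1]>>c1cc(Cl)cnc1Nc1nc([c:4]([S:1]C)s1)-c1ncccc1.[Cl-:6]`. The step is an attack by an anionic nucleophile at an aromatic carbon that carries a halogen.

In the reactants C4 stands in the five-membered ring, bonded to the ring sulfur and to Cl6, and S1 of the methanethiolate bears the negative charge. Between the two sides C4-S1 forms and C4-Cl6 breaks, and Cl6 appears as chloride.

The forecaster pictured the thiolate lying against the amino hydrogen between the two rings. It reasoned that this contact would have to be given up for S1 to reach C4, and that such a loss should raise the barrier. The forecaster judged C4 to be only moderately electrophilic, and it argued that disrupting the ring should add a cost of its own. The forecaster thought that the amino group would work against addition at C4. It expected chloride to be a good leaving group, and it expected a fairly advanced loss of chloride at the saddle point. The forecaster reasoned that the thiolate would be a modest nucleophile toward this ring carbon. So C4-Cl6 should be clearly stretched at the transition state, while C4-S1 should stand somewhat beyond its final length.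

Now we turn to the calculation. Both geometries and energies stem from OrbMol v2, a neural network potential. Gas-phase electronic energy is meant, counted from the partners' complex.

How high is the climb? The computation yields a barrier of 7.0 kcal/mol. The blind forecast of 22.0 kcal/mol for the barrier lies 15.0 kcal/mol over the calculated value. For the reaction as a whole we have a reaction energy of -35.3 kcal/mol, from the first minimum to the last, where the products stay together as one complex. Only one starting arrangement and conformer of the partners was followed.

Next we look at the two changing bonds. GFN2-xTB yielded the Wiberg bond orders and the charges. The saddle point shows a bond order of 0.38 for C4-S1 at the transition state and a bond order of 0.94 for C4-Cl6.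

Let us take the sulfur side in lengths: the product has a C4-S1 distance of 1.75 Å in the path's last minimum, and the saddle point has C4-S1 of length 2.43 Å in the transition structure. The forecast of 2.25 Å for C4-S1 is 0.18 Å shorter than the calculated value. On the chlorine side, the reactant has C4-Cl6 measuring 1.71 Å in the path's first minimum, and the saddle point has C4-Cl6 measuring 1.77 Å in the transition structure. The forecast of 2.05 Å for C4-Cl6 is 0.28 Å longer than the calculated value. The potential was built to copy ωB97M-V in def2-TZVPD. The energy of the saddle point was lowered by three tenths of a kcal/mol, to agree with DFT on similar steps.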